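In `N(c1nn[nH]n1)Cc1[c:3]c(c(c(Cl)c1)OCc1ccccc1)OC[CH:9]=[CH2:1]>>c1(OCc2ccccc2)c(Cl)cc(CNc2n[nH]nn2)[c:3]2[C@@H:9](COc12)[CH2:1]`, C3 is the aryl carbon with the open valence. One ring neighbour of C3 carries the allyloxy oxygen, whose chain runs through a methylene group to C9 and on to the terminal carbon C1. The other ring neighbour of C3 carries a methylene group bound to the amino nitrogen on the tetrazole ring. The benzyloxy group stands on the ring carbon next to the allyloxy-bearing carbon, and chlorine stands on the next ring carbon along. Which bonds have to change? The C9-C3 bond forms, and C1-C9 becomes single. In the product, C1 is a methylene radical carbon attached to C9. The change drawn is a closure of a five-membered ring by an aryl radical at an allyl group. How far apart are C9 and C3 in the transition state, and how long is C1-C9 there? The computed structure shows C9-C3 at 2.31 Å in the transition structure, set beside C9-C3 measuring 1.52 Å at the path's product end. The alkene bond appears as C1-C9 at 1.33 Å in the path's first minimum, C1-C9 at 1.35 Å at the saddle and C1-C9 at 1.48 Å at the end of the path. How high does the barrier lie, and what energy separates the two sides of the step? Both energies and geometries are those of OrbMol v2 (a neural network potential). Here, energies are gas-phase electronic energy, measured from the path's first minimum. The computation shows a 1.6 kcal/mol barrier for this step. This step carries a reaction energy that comes to -35.2 kcal/mol between the two end minima. The path started from one initial conformer. The potential stands in for ωB97M-V/def2-TZVPD.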